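Which bonds change in the step `CC[N+:6](=[CH2:7])[O-:4].COC(=O)[C:8]#[N:3]>>CC[N:6]1[CH2:7][N:3]=[C:8](C(=O)OC)[O:4]1`, what stands at its reacting atoms, and what barrier does the calculation give for it?

In the nitrone `[CH2:7]=[N+:6]([O-:4])CC`, an ethyl group sits on N6, which carries the formal positive charge and is also bonded to O4 and C7. O4 is a terminal oxygen with the formal negative charge, bonded to N6 alone. C7 is a methylene end, double-bonded to N6 and bearing two hydrogens and no other group. In the nitrile `COC(=O)[C:8]#[N:3]`, C8 carries a methyl ester group through its carbonyl carbon and is triple-bonded to N3. N3 is the terminal atom, bonded to C8 alone. As drawn, from left to right, this step is a 1,3-dipolar cycloaddition of a nitrone to a nitrile.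

The two molecules meet at two pairs of atoms: C7 of the nitrone pairs with N3 of the nitrile, and O4 pairs with C8. The bond C7-N3 forms, and the bond O4-C8 forms. In the same step C7-N6 drops to a single bond, and N3-C8, triple as drawn in the nitrile, is double as drawn in the product. Two bonds form, and none breaks as drawn. At the saddle point the reacting atoms C7, N3, C8, O4 and N6 form a ring of five atoms.

What is new in the product `CC[N:6]1[CH2:7][N:3]=[C:8](C(=O)OC)[O:4]1` is a ring of five atoms, uncharged as drawn: O4 now bears N6 and C8, and C7 now links N6 to N3.

Barriers from the separated molecules, in electronic energy, in the gas phase, on geometries optimised at B3LYP-D3(BJ)/def2-SVP. Between M06-2X/def2-TZVP and ωB97M-V/def2-TZVP this step's barrier moves by -0.7 kcal/mol: from 9.0 kcal/mol to 8.3 kcal/mol. For that change the class's median is -1.3 kcal/mol over 36 steps computed alike; eight of ten lie between -1.6 kcal/mol and -0.9 kcal/mol; this step lies over the upper end of that span. In eight of ten or more of these steps the class's median, added to the barrier at M06-2X/def2-TZVP, gave the barrier at ωB97M-V/def2-TZVP to within 0.4 kcal/mol: on a next step of the class computed alike allow for that much. On this step itself 9.0 kcal/mol with the median added gives 7.7 kcal/mol, 0.6 kcal/mol from the 8.3 kcal/mol at ωB97M-V/def2-TZVP: outside that allowance; with nothing added the two barriers lie 0.7 kcal/mol apart; this step is itself among the 36 steps counted.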